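`CO[C:4](C)=[C:9]=O.FC(F)[CH:3]=[O:7]>>CO[C@@:4]1(C)[C:9](=O)[O:7][C@@H:3]1C(F)F`

`CO[C:4](C)=[C:9]=O.Fc1cc(F)cc([CH:3]=[O:7])c1>>CO[C@:4]1(C)[C:9](=O)[O:7][C@H:3]1c1cc(F)cc(F)c1`

The two reactions shown share their class: either one, taken from left to right as drawn, is a [2+2] cycloaddition of a ketene with a carbonyl compound to a beta-lactone.

The one change between the difluoromethyl member and the 3,5-difluorophenyl member is the group on C3: a difluoromethyl group in the one, a 3,5-difluorophenyl group in the other. On the left-hand side of each reaction stand two separate molecules. One is the same ketene in both members: C4 carries a methoxy group and a methyl group and is double-bonded to C9, which also has a double bond to its own oxygen. The other is an aldehyde, in which C3 is double-bonded to O7 and carries one hydrogen and the changed group. On the right-hand side of each reaction stands a single molecule, a beta-lactone with a four-membered ring. That ring runs through C4, C9, O7 and C3. The right-hand side has two bonds that are absent on the left: C4-C3 and C9-O7. C4-C9 drops to a single bond, and C3-O7 drops to a single bond. The changed group is attached directly to C3 on both sides, so it sits on an atom whose bonds change: the aldehyde carbon on the left, a ring carbon on the right. In the difluoromethyl member, both fluorines stand on the carbon bonded to C3. In the 3,5-difluorophenyl member, a benzene ring carbon is bonded to C3, and the fluorines stand on the two positions meta to that carbon.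

Both reaction energies are defined alike: the difference between the separate, relaxed molecules of the two sides, with the left-hand side subtracted; what is compared throughout is the electronic reaction energy at B3LYP-D3(BJ)/def2-SVP; lower means further towards the negative; at 1.0 kcal/mol or less apart, two reaction energies are too close to call; reactants and products keep their gas-phase structures, and the solvent model is applied to these in a single-point calculation.

The difluoromethyl member's reaction energy in the gas phase amounts to -46.7 kcal/mol, the 3,5-difluorophenyl member's to -39.8 kcal/mol, so that the difluoromethyl member lies 6.9 kcal/mol lower.

The difluoromethyl member has a reaction energy of -47.1 kcal/mol in a conductor-like polarizable continuum model of toluene, the 3,5-difluorophenyl member one of -39.6 kcal/mol; the difference comes to 7.5 kcal/mol, and the lower value belongs to the difluoromethyl member.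

The 3,5-difluorophenyl member's reaction energy less the difluoromethyl member's equals the energy of an exchange on paper, in which the 3,5-difluorophenyl member's reaction runs forwards and the difluoromethyl member's backwards.

The step from the gas phase to the conductor-like model of toluene changes the reaction energy of the difluoromethyl member by -0.4 kcal/mol and that of the 3,5-difluorophenyl member by +0.2 kcal/mol; the difference reads +6.9 kcal/mol in the gas phase and +7.5 kcal/mol in the conductor-like model of toluene and so changes by 0.6 kcal/mol.

Within the class (461 counted pairs from 357 reactions), signs aside, the median is 0.2 kcal/mol for a reaction energy's shift and 0.2 kcal/mol for a difference's change, and 0.4 kcal/mol bounds the change in eight pairs out of ten; of 393 pairs with a lower member in the gas phase, that member is still the lower in the conductor-like model of toluene in 387, the other one in none, and the call is too close in 6; this pair was itself counted.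

For a pair of the class that was not counted, no correction is applied: the difference in the gas phase is taken over in the conductor-like model of toluene, and eight times out of ten that misses by 0.4 kcal/mol or less; in 387 of the 393 ranked pairs the lower member stays the same; in this class one reaction energy alone shifts no more than a difference changes: 0.2 kcal/mol against 0.2 kcal/mol in the median; agreement between the two settings is counted; the accuracy of the continuum model is a separate matter.

Held against that rule, this pair's difference changes by 0.6 kcal/mol, outside the rule's 0.4 kcal/mol; the ranking is the same both times: the difluoromethyl member lies lower in the gas phase and in the conductor-like model of toluene.

How often such an estimate holds was counted on some computed cases of the class; for further cases it may hold less often.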